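`FC(F)(F)[C:5]#[N+:3][O-:6].CCN(C)[C:7]#[N:1]`

Notes to self: the ring to watch has five atoms, C5, N3, O6, C7 and N1, and they come from two molecules: `FC(F)(F)[C:5]#[N+:3][O-:6].CCN(C)[C:7]#[N:1]>>CCN(C)[c:7]1[o:6][n:3][c:5](C(F)(F)F)[n:1]1`. As drawn, from left to right, this step is a 1,3-dipolar cycloaddition of a nitrile oxide to a cyano group. One molecule, `[O-:6][N+:3]#[C:5]C(F)(F)F`, is the nitrile oxide, a chain of three reacting atoms with C5 triple-bonded to N3 and N3 single-bonded to O6. N3 carries the formal plus charge and O6 the formal minus charge. A trifluoromethyl group stands on C5. The other molecule, `CCN(C)[C:7]#[N:1]`, holds the cyano group, with C7 triple-bonded to N1, and has no formal charges. On C7 stands an amino nitrogen bearing one ethyl and one methyl group. N1, N3 and O6 carry no substituent at all. The product, `CCN(C)[c:7]1[n:1][c:5](C(F)(F)F)[n:3][o:6]1`, is one neutral molecule, and every atom of the two reactants is in it. Two bonds are new on this side: C5-N1 joins the carbon end of the nitrile oxide to the cyano nitrogen, and O6-C7 joins its oxygen end to the cyano carbon. No bond is gone outright. C5-N3 and N1-C7, triple as drawn in the reactants, are drawn as double bonds in the product ring. The formal charges on N3 and O6 are gone. The class is one in which two molecules become one; a single level serves throughout, B3LYP-D3(BJ)/def2-SVP in the gas phase, for geometries and harmonic frequencies too; for both reaction energies the reactant side's energy is taken off the product side's: a difference between the separate, relaxed molecules of the two sides; each species counts as an ideal gas at 1 atm, 298.15 K. The electronic reaction energy of this step, -69.2 kcal/mol, becomes -50.8 kcal/mol in free energy: the correction amounts to +18.4 kcal/mol. By itself the entropy term is +15.5 kcal/mol: of two molecules' translation and rotation only one molecule's is left in the product; beside the entropy term stands +2.9 kcal/mol of zero-point energy and thermal enthalpy. Whatever the class, over 22,021 computed steps in which two molecules become one, the largest with 28 non-hydrogen atoms, the correction has a median of +18.1 kcal/mol, and four in five lie between +16.1 kcal/mol and +19.7 kcal/mol; so a step of no known class is estimated by its electronic reaction energy plus 18.1 kcal/mol, with 2.0 kcal/mol as the margin. That count is mostly of cycloadditions, though, and a whole class of any kind can lie outside its margin, often at about 15 kcal/mol. Counting this class alone, 66 steps give a median correction of +17.4 kcal/mol, four in five between +16.2 kcal/mol and +18.4 kcal/mol; the step told here stands at the upper end of that range. The reaction energy in free energy of a further step of this class is estimated by its electronic reaction energy plus 17.4 kcal/mol, the margin being 1.2 kcal/mol (how far that range reaches from its median); such a margin covers the correction alone and says nothing of how accurate either reaction energy is. For this step the coarser estimate is -51.1 kcal/mol, the computed value -50.8 kcal/mol: 0.3 kcal/mol away, inside the coarser rule's margin of 2.0 kcal/mol. The class's rule on this step: -69.2 kcal/mol plus 17.4 kcal/mol gives -51.8 kcal/mol, 1.0 kcal/mol from the computed -50.8 kcal/mol, inside the class's margin of 1.2 kcal/mol; of the two the rule by the count of molecules lands nearer.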